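Student: How high is the barrier when hydrosulfide displaces bromide from this benzylic bromide, and what does the transition state look like?

Tutor: Let us start where a forecaster who saw only the drawn structures started. The forecaster thought of a substitution in which sulfur comes in at the carbon from the side opposite to bromine. The forecaster reasoned that the carbon is primary and benzylic, and it reasoned that the ring next to it should take up some of the charge that develops. The fluorine at the other end of the ring was expected to change little. The forecaster judged bromide a good leaving group and hydrosulfide a soft, polarizable nucleophile, so a low barrier was expected. The forecaster assumed that the medium would leave the anion free to act, and it reasoned that bringing two species into one should add its own cost to the free energy.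

For the geometry, the forecaster argued that sulfur and bromine are both large atoms, so the two partial bonds should be stretched to a like degree. It reasoned that the two distances at the saddle point would therefore be equal. The forecaster concluded that such a transition state should be called central.

Now to the molecules themselves. The reaction is `[SH-:2].Fc1ccc([CH2:4][Br:5])cc1>>Fc1ccc([CH2:4][SH:2])cc1.[Br-:5]`. Reading it off the drawing, S2-C4 forms and C4-Br5 breaks, and nothing else in the skeleton is touched: the ring and its fluorine are the same on both sides. For the names that come next, partner A is `[SH-:2]`, which bears S2, and partner B is `Fc1ccc([CH2:4][Br:5])cc1`, which bears C4 and Br5.

Begin with the geometry, the thing one can picture most directly. At the start of the path the optimised structure has a C4-Br5 distance of 2.02 Å at the reactant end of the path. At the saddle point the same bond shows a C4-Br5 distance of 2.43 Å at the transition state. On this distance, the forecast of 2.45 Å for C4-Br5 was 0.02 Å too long, which counts as a hit.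

The other bond is the one to sulfur. The saddle point has an S2-C4 distance of 2.83 Å, and the path closes with an S2-C4 distance of 1.85 Å at the product end of the path. The blind forecast of 2.45 Å for S2-C4 at the transition state was 0.38 Å too short. The three reacting atoms make an angle S2-C4-Br5 of 163° at the transition state, and the structure has a single imaginary frequency of 304i cm-1.

Lengths of bonds to different elements are awkward to set side by side, so one turns to bond orders. A word on what they mean: the bond orders are of Wiberg's kind, in the IAO basis, at B3LYP-D3(BJ)/ma-def2-SVP (with p functions on hydrogen). By that count, S2-C4 has made 26% of its change in bond order at the transition state, while C4-Br5 has made 46% of its change in bond order. For the pair, the two forming and breaking bonds have made 36% of their change in bond order on average. As to where the saddle point lies along the path, the blind forecast that the transition state would be central does not hold: the saddle point is early.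

What does it cost to get there? The convention comes in once: barriers are counted from the separated molecules; the geometries were optimised in that medium too; unless something else is named they are given in free energy (harmonic, 1 atm), in a conductor-like polarizable continuum model of acetonitrile, at PBE0-D3(BJ)/def2-TZVP//B3LYP-D3(BJ)/ma-def2-SVP (with p functions on hydrogen). One way to take the climb apart is to ask what each partner pays to reach its shape at the saddle point and what the two get back from each other. In the calculation, the 0.0 kcal/mol of electronic energy to distort partner A, the 9.4 kcal/mol of electronic energy to distort partner B and the electronic interaction energy of -5.3 kcal/mol between them add up to the barrier of 4.1 kcal/mol in electronic energy above the separated molecules at B3LYP-D3(BJ)/ma-def2-SVP (with p functions on hydrogen) in a conductor-like polarizable continuum model of acetonitrile.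

Two numbers remain. The whole reaction, from one side to the other, has a reaction energy in free energy (harmonic, 1 atm) between the separate, relaxed molecules of the two sides at PBE0-D3(BJ)/def2-TZVP//B3LYP-D3(BJ)/ma-def2-SVP (with p functions on hydrogen) in a conductor-like polarizable continuum model of acetonitrile that comes to -27.0 kcal/mol. Your question about the height, finally, is answered by a barrier in free energy (harmonic, 1 atm) above the separated molecules at PBE0-D3(BJ)/def2-TZVP//B3LYP-D3(BJ)/ma-def2-SVP (with p functions on hydrogen) in a conductor-like polarizable continuum model of acetonitrile that comes to 13.8 kcal/mol. Set against that number, the blind forecast of 13.0 kcal/mol for the barrier in free energy (harmonic, 1 atm) above the separated molecules at PBE0-D3(BJ)/def2-TZVP//B3LYP-D3(BJ)/ma-def2-SVP (with p functions on hydrogen) in a conductor-like polarizable continuum model of acetonitrile was 0.8 kcal/mol too low, which counts as a hit.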